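`[CH:9]#[N+:7][NH-:2].Fc1c(F)c(F)c([C:1]#[CH:3])c(F)c1F>>Fc1c(F)c(F)c(-[c:1]2[cH:9][n:7][nH:2][cH:3]2)c(F)c1F`

`[CH:9]#[N+:7][NH-:2].Fc1cccc([C:1]#[CH:3])c1>>Fc1cccc(-[c:1]2[cH:9][n:7][nH:2][cH:3]2)c1`

As drawn, from left to right, either reaction is a 1,3-dipolar cycloaddition of a nitrile imine to an alkyne.

Same in the pentafluorophenyl member and the 3-fluorophenyl member: the nitrile imine `[CH:9]#[N+:7][NH-:2]`, with C9 carrying one hydrogen and triple-bonded to N7, and N7 singly bonded to N2, which carries the other hydrogen. Formal charges as drawn: plus on N7, minus on N2. Also the same: a terminal alkyne, with C3 carrying a hydrogen and C1 carrying an aryl ring. Two bonds form, C9-C1 and N2-C3. Nothing is drawn as breaking: atoms joined in the reactants stay joined in the product. C9-N7 and C1-C3 are triple bonds in the reactants and ring bonds in the product.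

The one change is the group on C1. The pentafluorophenyl member has a phenyl ring with fluorine on all five free ring positions, including both positions flanking the attachment carbon. The 3-fluorophenyl member has a phenyl ring with one fluorine, meta to the attachment carbon, and four ring hydrogens. Either way the group sits directly on a reacting atom: C1 gains the bond to C9, and C3, right next to it, gains the bond to N2. The fluorines stand on the aryl ring, outside the atoms that react.

In the product, C1, C9, N7, N2 and C3 make a five-membered ring, a pyrazole: N2, C9 and C3 each keep their hydrogen, and C1, the ring carbon between C9 and C3, keeps the aryl group. The products are `Fc1c(F)c(F)c(-c2cn[nH]c2)c(F)c1F` for the pentafluorophenyl member and `Fc1cccc(-c2cn[nH]c2)c1` for the 3-fluorophenyl member.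

No structure is optimised anew for either level: the geometries are those of B3LYP-D3(BJ)/def2-SVP; electronic energy and the gas phase apply to every barrier here; the two barriers have the same kind of zero: the separated molecules; which barrier is the lower is said only for gaps over 1.0 kcal/mol.

At B3LYP-D3(BJ)/def2-SVP, the pentafluorophenyl member has a barrier of 5.2 kcal/mol and the 3-fluorophenyl member one of 6.9 kcal/mol; the gap is 1.7 kcal/mol, and the lower barrier is the pentafluorophenyl member's.

At B3LYP-D3(BJ)/def2-TZVP one finds a barrier of 7.7 kcal/mol for the pentafluorophenyl member and of 8.9 kcal/mol for the 3-fluorophenyl member; the gap is 1.2 kcal/mol, and the lower barrier is the pentafluorophenyl member's.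

The change from B3LYP-D3(BJ)/def2-SVP to B3LYP-D3(BJ)/def2-TZVP moves the pentafluorophenyl member's barrier by +2.5 kcal/mol and the 3-fluorophenyl member's by +2.0 kcal/mol; the gap, the 3-fluorophenyl member's barrier less the pentafluorophenyl member's, goes from +1.7 kcal/mol to +1.2 kcal/mol: a move of 0.5 kcal/mol.

For the 107 pairs counted in this class, which 111 reactions make up, the median size of a barrier's move is 2.2 kcal/mol, that of a gap's move 0.3 kcal/mol; 0.5 kcal/mol or less is the move of eight gaps in ten; where the gap is called at B3LYP-D3(BJ)/def2-SVP, in 50 pairs, the order holds at B3LYP-D3(BJ)/def2-TZVP in 40, turns in none and is too close to call in 10; this pair is among those counted.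

Should a further pair of this class come up, carry the gap over from B3LYP-D3(BJ)/def2-SVP to B3LYP-D3(BJ)/def2-TZVP unchanged and allow 0.5 kcal/mol, which covers eight cases of ten; the barriers themselves move at least twice as far: 2.2 kcal/mol in the median against 0.3 kcal/mol; none of these numbers says how accurate either level is.

This pair's own move of the gap, 0.5 kcal/mol, lies within the 0.5 kcal/mol that covers eight cases of ten; the pair's order holds: the pentafluorophenyl member has the lower barrier at B3LYP-D3(BJ)/def2-SVP and at B3LYP-D3(BJ)/def2-TZVP.

How often such an estimate holds was counted on some computed cases of the class; for further cases it may hold less often.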